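`Fc1c(F)c(F)c(C[S:5][O:1][CH2:6][C:4]#[CH:7])c(F)c1F`

The ring in which the bonds change has five atoms at the transition state: S5, O1, C6, C4 and C7. They belong to the reaction `Fc1c(F)c(F)c(C[S:5][O:1][CH2:6][C:4]#[CH:7])c(F)c1F>>Fc1c(F)c(F)c(C[S@@:5]([CH:7]=[C:4]=[CH2:6])=[O:1])c(F)c1F`.

What does the reactant hold? In `[CH:7]#[C:4][CH2:6][O:1][S:5]Cc1c(F)c(F)c(F)c(F)c1F`, S5 carries two single bonds, one to the benzylic methylene of a pentafluorobenzyl group and one to O1. O1 is joined to the methylene carbon C6, C6 to the alkyne carbon C4, and C4 by a triple bond to the terminal carbon C7, which bears one hydrogen. So a chain runs S5, O1, C6, C4, C7, and its two ends are S5 and C7. These two atoms share no bond in the reactant.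

What does the product hold? In `[CH2:6]=[C:4]=[CH:7][S@@:5](=[O:1])Cc1c(F)c(F)c(F)c(F)c1F`, S5 bears the same benzyl group, now with O1 as a double-bonded oxygen and with C7 as its third neighbour. C7, C4 and C6 form an allene, with a double bond on each side of C4 and a methylene end at C6. O1 and C6 share no bond there.

Which bonds must change to lead from one structure to the other? C7-S5 forms, and C6-O1 breaks. Three further bonds change their drawn order: C4-C6 rises to a double bond, C7-C4 drops to a double bond, and O1-S5 rises to a double bond.

Where does the three-carbon unit end up? In the reactant it hangs on oxygen through C6; in the product it hangs on sulfur through C7, the opposite end of the unit. O1 stands on S5 on both sides of the arrow, and so does the pentafluorobenzyl group, whose ring and fluorines are unchanged.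

No structure was relaxed in a solvent: each number there rests on single points at the gas-phase geometries and is set against the gas phase; energies are electronic, at B3LYP-D3(BJ)/def2-SVP, the barrier counted from the minimum at the reactant end of the path; 0.5 kcal/mol or less counts as about the same.

The calculation gives this step a barrier of 21.0 kcal/mol in the gas phase.

In the conductor-like model acetonitrile lowers the barrier by 0.2 kcal/mol and toluene leaves it unchanged to the tenth of a kcal/mol: both count as about the same as in the gas phase.

In SMD acetonitrile lowers the barrier by 0.2 kcal/mol and toluene lowers it by 0.1 kcal/mol: both count as about the same as in the gas phase.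

For each solvent the two continuum models, the conductor-like one and SMD, give barriers within 0.5 kcal/mol of each other.

The charges are IAO charges.

The labelled atoms are S5, O1, C6, C4 and C7 as drawn: C7-S5 forms, C6-O1 breaks, C4-C6 and O1-S5 rise to double bonds, and C7-C4 drops to a double bond.

At the transition state the labelled atoms bear 0.63 e more charge, signs aside, than at the reactant end of the path.

Take 100 steps computed alike whose labelled atoms bear over 0.10 e more charge, signs aside, at the transition state: acetonitrile in the conductor-like model lowers the barrier in 62 of them, leaves it about the same in 21 and raises it in 17; this step is among the 21 with about the same barrier; in SMD acetonitrile leaves this step's barrier about the same.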